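`CC(=O)OC[C@@:5]1(c2ccccc2)[CH2:8][C:1](=O)[O:9]1`

A: C5 carries a phenyl group and an acetoxymethyl group, and it is bonded to the ring oxygen O9. C8 is a methylene group joined to C5 and to the carbonyl carbon C1. The lactone ring has four atoms.

B: Write out the step.

A: As drawn: `CC(=O)OC[C@@:5]1(c2ccccc2)[CH2:8][C:1](=O)[O:9]1>>CC(=O)OC[C:5](c1ccccc1)=[O:9].O=[C:1]=[CH2:8]`.

A: As drawn, from left to right, this step is a [2+2] cycloreversion of a beta-lactone to a ketene and a carbonyl compound.

B: Which bonds are involved?

A: C8-C5 and O9-C1 break. C8-C1 rises to a double bond. C5-O9 rises to a double bond as well.

B: What would one expect from these structures?

A: The forecaster reasoned that C8-C5 would stretch first. C5 would take on cation character, stabilised by the phenyl ring and by lone-pair donation from O9. C8 would take on carbanion character, spread into the C1 carbonyl as an enolate.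

B: And the alternative?

A: The forecaster argued that breaking O9-C1 first would place acylium-like character on C1 and alkoxide character on O9 with no comparable stabilisation. Two stages through a single transition state were expected, with O9-C1 breaking only behind that transition state.

B: What about its position and its height?

A: The forecaster judged that ketene and the ketone would not repay the two sigma bonds lost, so the transition state should lie late. The barrier should carry the cost of breaking both bonds, and the forecaster thought that the phenyl group and O9 at C5 would lower it only in part.

B: Then let us walk the path in the calculation.

A: The conventions come first: energies are given in electronic energy at B3LYP-D3(BJ)/def2-SVP in the gas phase, unless something else is named, and a barrier is counted from the minimum at the reactant end of the path. For the bonds, the bond orders are of Wiberg's kind, in the IAO basis.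

B: Where do C8-C5 and O9-C1 stand on the climb?

A: At 23% of the stretch of the path in which the bonds change the electronic energy at B3LYP-D3(BJ)/def2-SVP in the gas phase is 33.4 kcal/mol above the minimum at the reactant end of the path, with C8-C5 at 2.02 Å (bond order 0.74), O9-C1 at 1.42 Å (0.92).

B: Where does the transition state lie?

A: The transition state lies at 57% of the stretch of the path in which the bonds change. The climb to it comes out as a 47.3 kcal/mol barrier in electronic energy above the minimum at the reactant end of the path at B3LYP-D3(BJ)/def2-SVP in the gas phase. Next to that stands a 55.2 kcal/mol barrier in electronic energy above the minimum at the reactant end of the path at ωB97M-V/def2-TZVP//B3LYP-D3(BJ)/def2-SVP in the gas phase. The blind forecast of 42.0 kcal/mol for the barrier in electronic energy above the minimum at the reactant end of the path at B3LYP-D3(BJ)/def2-SVP in the gas phase lies 5.3 kcal/mol under the calculated value. The blind forecast that the transition state would be late does not hold: judged by how far the bond changes have come, the transition state is central.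

B: How do the changes in C8-C5 and O9-C1 relate along the path?

A: The forecast that C8-C5 would change before O9-C1 along the path has the numbers leaning in its favour: they put C8-C5 ahead, though not by enough on every measure for a firm call.

B: And the shape of the path?

A: The forecast that the path would run in two stages does not hold: along the path the bonds change in one stage.

B: What do C8-C5 and O9-C1 show at the close of the stretch?

A: At 100% of the stretch of the path in which the bonds change the electronic energy at B3LYP-D3(BJ)/def2-SVP in the gas phase is 31.8 kcal/mol above the minimum at the reactant end of the path, with C8-C5 at 2.78 Å (bond order 0.02), O9-C1 at 2.17 Å (0.10). The point at 100% of that stretch is not the path's end: its energy stands 10.8 kcal/mol above the minimum at the product end of the path. The calculation gives a reaction energy of 21.0 kcal/mol in electronic energy between the minima at the two ends of the path at B3LYP-D3(BJ)/def2-SVP in the gas phase.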